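In the reactant `CC[N:1]([SiH3:5])[C:9](C)=[O:8]`, an amide, N1 carries an ethyl group, the silyl group with Si5 at its centre, and the carbonyl carbon C9; C9 bears a methyl group and the carbonyl oxygen O8. The product `CC/[N:1]=[C:9](\C)[O:8][SiH3:5]` is a silyl imidate, in which the silyl group stands on O8 and the ethyl group is the one substituent of N1 besides C9. The step drawn here, read from left to right, is a 1,3-shift of a silyl group from nitrogen to oxygen. On the product side the new bond is Si5-O8, between the silicon atom and the oxygen atom; the bond that is gone is Si5-N1, between that silicon atom and the nitrogen atom. The carbonyl double bond C9-O8 drops to a single bond, and N1-C9 rises to a double bond. The nitrogen atom N1 has three bonded neighbours in the reactant and two in the product, whereas O8 has one in the reactant and two in the product. Both levels are run on one set of geometries, from B3LYP-D3(BJ)/def2-SVP; the comparison is of electronic energies in the gas phase; a reaction energy is the difference between the reactant and the product, each at its lowest located minimum. This step's reaction energy reads 3.9 kcal/mol at B3LYP/def2-SVP and 5.8 kcal/mol at B3LYP-D3(BJ)/def2-SVP; the shift is +1.9 kcal/mol. Among the 198 steps counted for this class, the median shift is +1.9 kcal/mol, with eight of ten between +1.0 kcal/mol and +3.6 kcal/mol; this step, one of those counted, lies inside that span. Given a further step of the class, add 1.9 kcal/mol to the value at B3LYP/def2-SVP, and the result estimates its reaction energy at B3LYP-D3(BJ)/def2-SVP, allowing 1.7 kcal/mol, that span's farthest reach from its median; such a margin covers the move from one level to the other and says nothing of the error left at the second. Worked on this step, 3.9 kcal/mol plus 1.9 kcal/mol makes 5.8 kcal/mol: the value at B3LYP-D3(BJ)/def2-SVP, to the tenth.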